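Let us write the step on the board: `C[C:4]1=[CH:6][CH:7]=[CH:2]C1.c1coc([CH:1]=[O:3])n1>>C[C@@:4]12C[C@@H:2]([CH:7]=[CH:6]1)[C@@H:1](c1ncco1)[O:3]2`.

Two bonds have to be made. C2-C1 forms, joining one end of the diene to the carbonyl carbon, and C4-O3 forms, joining the other end, the carbon with the methyl group, to the carbonyl oxygen. Nothing breaks outright. C1-O3 drops to a single bond, C6-C4 and C2-C7 each drop to a single bond, and C7-C6 rises to a double bond. As drawn, from left to right, this step is a hetero-Diels-Alder reaction of a diene with a heterodienophile.

Look at the partners as drawn. C2 and C4 belong to a five-membered carbon ring and are linked through its methylene group. C1 carries the other ring, the one with oxygen and nitrogen in it, and that ring keeps its connections through the step.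

We take our structures from B3LYP-D3(BJ)/def2-SVP in the gas phase: the saddle point and the minima on both sides were optimised there, and every other level on our board is a single point on those structures. At the saddle point the reacting atoms form a ring of six atoms, and the shape is endo.

Two questions stand open. How high is this saddle point above the two separated molecules? And how far does that number differ from level to level?

The setting, unless another is named: electronic energy, B3LYP-D3(BJ)/def2-SVP, the gas phase, with a barrier measured from the separated molecules.

We start with the dispersion term: at B3LYP-D3(BJ)/def2-SVP, in electronic energy, the D3(BJ) dispersion term lowers the barrier, counted from the separated molecules, by 7.9 kcal/mol. Next on the board, from B3LYP-D3(BJ)/def2-SVP to ωB97X-D/def2-SVP//B3LYP-D3(BJ)/def2-SVP the barrier, counted from the separated molecules, rises by 1.9 kcal/mol; both barriers are in electronic energy in the gas phase.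

Now the barriers themselves. Keeping the structures of the saddle point and of the minima on both sides as B3LYP-D3(BJ)/def2-SVP gave them, the barrier in electronic energy above the separated molecules in the gas phase is 11.3 kcal/mol at B3LYP-D3(BJ)/def2-SVP, 19.2 kcal/mol at B3LYP/def2-SVP and 13.2 kcal/mol at ωB97X-D/def2-SVP.

Then the two ends of the path, taken as separate molecules. We write down a reaction energy that comes to -10.3 kcal/mol in electronic energy between the separate, relaxed molecules of the two sides at B3LYP-D3(BJ)/def2-SVP in the gas phase. Beside it goes a reaction energy that comes to -2.9 kcal/mol in electronic energy between the separate, relaxed molecules of the two sides at B3LYP/def2-SVP//B3LYP-D3(BJ)/def2-SVP in the gas phase. The remaining entry is a reaction energy that comes to -15.9 kcal/mol in electronic energy between the separate, relaxed molecules of the two sides at ωB97X-D/def2-SVP//B3LYP-D3(BJ)/def2-SVP in the gas phase.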